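Which bonds have to be made and broken, atom by atom, to get from one side to the other of `COC(OC)[C@@H:9]1[CH:5]=[C:3](OC)[C:2]1=O>>COC(OC)/[CH:9]=[CH:5]\[C:3](OC)=[C:2]=O`?

The step drawn here, read from left to right, is an electrocyclic ring opening of a cyclobutenone to a vinylketene.

Take the bonds by their labels. C2-C9 breaks, and it is the one bond drawn as lost; no two atoms that stand apart on the left are joined on the right. Between atoms that stay joined, C5-C9 rises to a double bond, C2-C3 rises to a double bond, and C3-C5 drops to a single bond.

The reactant is a four-membered ring with a carbonyl group in it. Of its ring atoms, C2 carries the carbonyl oxygen, C3 carries a methoxy group, C5 carries a hydrogen, and C9 carries a hydrogen and a dimethoxymethyl group and is a stereocentre as drawn. The product is an open chain, with the dimethoxymethyl group at one end and the ketene oxygen at the other. In this chain C2, bonded to C3 and to oxygen alone, is the middle carbon of the ketene, and C3 is a ketene carbon bearing its methoxy group. Across the new alkene, the dimethoxymethyl group and C3 are drawn cis.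

By reaction energy is meant the difference between the reactant and the product, each at its lowest located minimum; the geometries come from B3LYP-D3(BJ)/def2-SVP and stay the same at both levels; all energies are electronic energies in the gas phase. This step's reaction energy is 10.3 kcal/mol at M06-2X/def2-TZVP and 11.6 kcal/mol at ωB97M-V/def2-TZVP; that is a shift of +1.3 kcal/mol. Among the 919 steps counted for this class, shifts run from +2.0 kcal/mol to +3.1 kcal/mol in eight cases of ten, with a median of +2.5 kcal/mol; this step is among those counted and lies under that span. As to a further step of the class, add 2.5 kcal/mol to the value at M06-2X/def2-TZVP, and the result estimates its reaction energy at ωB97M-V/def2-TZVP, usually to within 0.6 kcal/mol, that span's farthest reach from its median; what the margin covers is the shift's spread among the counted steps, not the error of either level. Worked on this step, 10.3 kcal/mol plus 2.5 kcal/mol makes 12.8 kcal/mol; the calculation at ωB97M-V/def2-TZVP has 11.6 kcal/mol, a gap of 1.2 kcal/mol, outside the margin.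

How often such an estimate holds was counted on some computed cases of the class; for further cases it may hold less often.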